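`C[C:7](=[O:2])[N:8](C)[Si:3](C)(C)c1ccco1`

What do we mean by the barrier of this silyl shift, and how high is it?

Let us begin with what is drawn. Si3 carries two methyl groups and a furan ring, and it is bonded to N8. N8 carries a methyl group and is bonded to C7. C7 carries a methyl group of its own and is double-bonded to O2.

The step as drawn is `C[C:7](=[O:2])[N:8](C)[Si:3](C)(C)c1ccco1>>C/[C:7]([O:2][Si:3](C)(C)c1ccco1)=[N:8]\C`. As drawn, from left to right, this step is a 1,3-shift of a silyl group from nitrogen to oxygen. At silicon, Si3-O2 forms and Si3-N8 breaks. In the same step, N8-C7 rises to a double bond and C7-O2 drops to a single bond.

From the structures alone the forecaster reasoned that silicon would readily expand its coordination. The forecaster thought the nitrogen and oxygen ends would be coupled well enough for a concerted transfer. The forecaster argued that the furan ring should make Si3 more electrophilic and should ease the passage. The forecaster reasoned that C7 would have to give up part of its amide stabilization as the nitrogen lone pair turned toward the new double bond. The forecaster judged that such a transfer should be accessible but not easy.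

At the two ends of the path the forecaster reasoned that the silicon-oxygen bond should be stronger than the silicon-nitrogen bond and would favour the product. The forecaster expected the lost amide stabilization to pull the other way. It concluded that the step should run uphill.

One saddle point can carry several numbers, all of them correct, and each needs its convention. The level is ωB97M-V/def2-TZVP//B3LYP-D3(BJ)/def2-SVP in the gas phase and the energies are given in electronic energy, unless something else is named; a barrier is counted from the reactant at its lowest located minimum.

For this shift the calculation arrives at a barrier in electronic energy above the reactant at its lowest located minimum at ωB97M-V/def2-TZVP//B3LYP-D3(BJ)/def2-SVP in the gas phase that comes to 14.9 kcal/mol. The blind forecast of 27.0 kcal/mol for the barrier in electronic energy above the reactant at its lowest located minimum at ωB97M-V/def2-TZVP//B3LYP-D3(BJ)/def2-SVP in the gas phase was 12.1 kcal/mol too high.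

The same structures can now be read at other levels. Keeping the structures of the saddle point and of the minima on both sides as B3LYP-D3(BJ)/def2-SVP gave them, the barrier in electronic energy above the reactant at its lowest located minimum in the gas phase is 17.1 kcal/mol at B3LYP-D3(BJ)/def2-SVP, 15.6 kcal/mol at B3LYP/6-31G(d), 16.5 kcal/mol at ωB97X-D/def2-TZVP and 14.9 kcal/mol at ωB97M-V/def2-TZVP. Each of these can also be read as a shift. In electronic energy in the gas phase, the change from B3LYP-D3(BJ)/def2-SVP to B3LYP/6-31G(d)//B3LYP-D3(BJ)/def2-SVP lowers the barrier, counted from the reactant at its lowest located minimum, by 1.6 kcal/mol. In the same way, in electronic energy in the gas phase, the change from B3LYP-D3(BJ)/def2-SVP to ωB97X-D/def2-TZVP//B3LYP-D3(BJ)/def2-SVP moves the barrier, counted from the reactant at its lowest located minimum, by 0.7 kcal/mol, which counts as about the same.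

Solvent comes last, and four continuum treatments are on hand. First, going from the gas phase to a conductor-like polarizable continuum model of acetonitrile at B3LYP-D3(BJ)/def2-SVP, in electronic energy, moves the barrier, counted from the reactant at its lowest located minimum, by 0.1 kcal/mol, which counts as about the same. Next, going from the gas phase to the SMD (solvation model based on density) continuum model of acetonitrile at B3LYP-D3(BJ)/def2-SVP, in electronic energy, moves the barrier, counted from the reactant at its lowest located minimum, by 0.8 kcal/mol, which counts as about the same. Then, going from the gas phase to a conductor-like polarizable continuum model of toluene at B3LYP-D3(BJ)/def2-SVP, in electronic energy, moves the barrier, counted from the reactant at its lowest located minimum, by 0.1 kcal/mol, which counts as about the same. Finally, going from the gas phase to the SMD (solvation model based on density) continuum model of toluene at B3LYP-D3(BJ)/def2-SVP, in electronic energy, moves the barrier, counted from the reactant at its lowest located minimum, by 0.4 kcal/mol, which counts as about the same.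

That leaves the question of where the step leads. The path ends with a 5.8 kcal/mol reaction energy in electronic energy between the minima at the two ends of the path at B3LYP-D3(BJ)/def2-SVP in the gas phase. The calculation also has a 4.2 kcal/mol reaction energy in electronic energy between the minima at the two ends of the path at ωB97M-V/def2-TZVP//B3LYP-D3(BJ)/def2-SVP in the gas phase. Beside it stands a 4.2 kcal/mol reaction energy in electronic energy between the separate, relaxed molecules of the two sides at ωB97M-V/def2-TZVP//B3LYP-D3(BJ)/def2-SVP in the gas phase. As for the balance of the two ends, the blind forecast of 3.0 kcal/mol for the reaction energy in electronic energy between the separate, relaxed molecules of the two sides at ωB97M-V/def2-TZVP//B3LYP-D3(BJ)/def2-SVP in the gas phase was 1.2 kcal/mol too low, which counts as a hit.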